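`[CH:5]#[N+:6][S-:3].C[C:2](C)=[CH:8]C=O`

Question: what does putting a pentafluorophenyl group in place of a formyl group on C8 do to the barrier of this ring closure, and what does it do to the transition state?

As drawn, the formyl member is `[CH:5]#[N+:6][S-:3].C[C:2](C)=[CH:8]C=O>>C[C:2]1(C)[CH:5]=[N:6][S:3][C@@H:8]1C=O`, and the pentafluorophenyl member is `[CH:5]#[N+:6][S-:3].C[C:2](C)=[CH:8]c1c(F)c(F)c(F)c(F)c1F>>C[C:2]1(C)[CH:5]=[N:6][S:3][C@@H:8]1c1c(F)c(F)c(F)c(F)c1F`. Both start from the same molecule, `[CH:5]#[N+:6][S-:3]`, in which C5 carries one hydrogen and is bonded to N6, and N6 is bonded to S3. On the alkene, C2 carries two methyl groups, and C8 carries one hydrogen and the group that varies. C5-C2 forms and S3-C8 forms. The product is a five-membered ring. The varied group therefore sits directly on an atom that gains a bond, and everything else in the two reactions is identical.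

From the structures the forecaster reasoned that the barrier should depend mainly on how well the alkene accepts electron density from the other molecule. The forecaster expected the formyl group to stay coplanar with the alkene, to lower its empty orbital sharply and, mistakenly, to pull density to C2, when the group in fact draws density away from C2. That small group should also leave the approach of S3 to C8 open. The forecaster assumed that the ortho fluorines would twist the pentafluorophenyl ring out of the alkene plane and weaken its conjugation. Those fluorines should also repel the large sulfur as it comes to C8. It concluded that the formyl member would have the lower barrier and put a figure on the gap.

Energies are given in electronic energy at ωB97M-V/def2-TZVP//B3LYP-D3(BJ)/def2-SVP in the gas phase, unless something else is named, and a barrier is counted from the separated molecules. The blind forecast that the formyl member would have the lower barrier holds: the barrier in electronic energy above the separated molecules at ωB97M-V/def2-TZVP//B3LYP-D3(BJ)/def2-SVP in the gas phase for the pentafluorophenyl member, 11.8 kcal/mol, is higher than that for the formyl member, 9.2 kcal/mol. In the calculation, the barrier in electronic energy above the separated molecules at ωB97M-V/def2-TZVP//B3LYP-D3(BJ)/def2-SVP in the gas phase of the pentafluorophenyl member lies 2.6 kcal/mol above that of the formyl member. For the size of that difference, the blind forecast of 3.0 kcal/mol for the gap by which the formyl member would lie below the other, both barriers taken in electronic energy above the separated molecules at ωB97M-V/def2-TZVP//B3LYP-D3(BJ)/def2-SVP in the gas phase, came out 0.4 kcal/mol too large, which counts as a hit.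

What do the two transition states look like? The bond orders are of Wiberg's kind, in the IAO basis, at B3LYP-D3(BJ)/def2-SVP. The transition state is early in both members. The bond to ask about next is S3-C8, at the carbon that bears the varied group, and then C5-C2, at the carbon with the two methyl groups. On the progress of these bonds, the two members are about the same in the mean share of their change in bond order that the two forming bonds have made, the share of its change in bond order that C5-C2 has made and the share of its change in bond order that S3-C8 has made, all at the transition state.

How evenly do the bonds change? The synchronicity at the transition state of the pentafluorophenyl member, 0.85, is larger than that at the transition state of the formyl member, 0.78.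

Where does the step end? The reaction energy in electronic energy between the separate, relaxed molecules of the two sides at ωB97M-V/def2-TZVP//B3LYP-D3(BJ)/def2-SVP in the gas phase for the formyl member, -49.1 kcal/mol, and that for the pentafluorophenyl member, -49.0 kcal/mol, are about the same.

Last comes the second pair of barriers: the barrier in electronic energy above the separated molecules at B3LYP-D3(BJ)/def2-SVP in the gas phase for the formyl member, 4.2 kcal/mol, is lower than that for the pentafluorophenyl member, 5.6 kcal/mol.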